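`[CH2:9]=[NH+:7][CH2-:6].COC[C:1]1=[CH:4]CCC1`

Notes for later. Two bonds have to be made here, C9-C1 and C6-C4, in `[CH2:9]=[NH+:7][CH2-:6].COC[C:1]1=[CH:4]CCC1>>COC[C@:1]12CCC[C@H:4]1[CH2:6][NH:7][CH2:9]2`. Each joins an atom of one partner to an atom of the other. No pair of atoms bonded on the left comes apart on the right. What gets broken is only part of a double bond: C9-N7 drops to a single bond, and C1-C4 drops to a single bond. The step drawn here, read from left to right, is a 1,3-dipolar cycloaddition of an azomethine ylide to an alkene. The group on the reacting carbon of the ring sits under the dipole's middle atom, and the ring that holds the reacting double bond points away from that atom.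

Now the left side, atom by atom. In `[CH2:9]=[NH+:7][CH2-:6]` three heavy atoms make a chain. C9 has a double bond to N7, N7 carries the formal plus charge and one hydrogen, and C6, singly bonded to N7, carries the formal minus charge. C9 and C6 are the two ends of the chain, and both take up a new bond. In `COC[C:1]1=[CH:4]CCC1` the double bond C1-C4 lies in a five-membered carbon ring. C1 carries a methoxymethyl group beside its two ring bonds, and C4 carries one hydrogen. So C9 has to reach C1, and C6 has to reach C4. On the right, in `COC[C@:1]12CCC[C@H:4]1[CH2:6][NH:7][CH2:9]2`, the atoms C1, C4, C6, N7 and C9 make up a new five-membered ring, fused to the old ring along C1-C4. The methoxymethyl group stays on C1, and N7 is a neutral amine nitrogen with its hydrogen.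

Conventions for the path come next. Unless something else is named, barriers are counted from the complex of the two partners and given in electronic energy, in the gas phase, at B3LYP-D3(BJ)/def2-SVP. Also, by bond order is meant the Wiberg bond order in the IAO basis.

The distances to watch are C9-C1 and C6-C4. At 24% of the stretch of the path in which the bonds change, the electronic energy at B3LYP-D3(BJ)/def2-SVP in the gas phase is 2.5 kcal/mol above the complex of the two partners, with C9-C1 at 2.61 Å (bond order 0.15), C6-C4 at 2.60 Å (0.17).

How high does the climb go? The calculation finds a 2.8 kcal/mol barrier in electronic energy above the complex of the two partners at B3LYP-D3(BJ)/def2-SVP in the gas phase. Beside it stands a 4.2 kcal/mol barrier in electronic energy above the complex of the two partners at ωB97M-V/def2-TZVP//B3LYP-D3(BJ)/def2-SVP in the gas phase. Where on the path does the transition state lie? 33% of the stretch of the path in which the bonds change lies before the transition state. Which of the two, C9-C1 or C6-C4, has come further at the transition state? C6-C4 and C9-C1 are about equally far along at the transition state. And along the whole path, do the two bonds change together or one after the other? Along the path C6-C4 and C9-C1 change together.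

Next, look again at C9-C1 and C6-C4. At 50% of the stretch of the path in which the bonds change, the electronic energy at B3LYP-D3(BJ)/def2-SVP in the gas phase is 0.0 kcal/mol above the complex of the two partners, with C9-C1 at 2.31 Å (bond order 0.41), C6-C4 at 2.28 Å (0.45). The path goes on beyond the point at 50% of that stretch: the energy there is still 59.5 kcal/mol above the minimum at the product end of the path. The step has a reaction energy of -59.5 kcal/mol in electronic energy between the minima at the two ends of the path at B3LYP-D3(BJ)/def2-SVP in the gas phase.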